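`O=[N+]([O-])c1ccc([C:5]#[N+:4][O-:8])cc1.C[C:3]1=[CH:9]C1>>C[C@@:3]12C[C@@H:9]1[O:8][N:4]=[C:5]2c1ccc([N+](=O)[O-])cc1`

`[CH:5]#[N+:4][O-:8].C[C:3]1=[CH:9]C1>>C[C@@:3]12C[C@@H:9]1[O:8][N:4]=[CH:5]2`

Each of the two reactions drawn here, read from left to right, is a 1,3-dipolar cycloaddition of a nitrile oxide to an alkene.

One swap separates the two: the group on C5. The 4-nitrophenyl member has a benzene ring there, and the hydrogen member has a hydrogen atom there. Everything else in the drawings is shared.

Now the partners. Each nitrile oxide is the chain C5, N4, O8, with C5-N4 drawn triple, a formal plus charge on N4, and a formal minus charge on O8, which is singly bonded to N4. The alkene is the same molecule in both members: a cyclopropene with its double bond between C3 and C9, a methyl group on C3, a hydrogen atom on C9, and a methylene carbon as the third ring atom.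

In both members two bonds form, C5-C3 and O8-C9, and as drawn no bond breaks. C3-C9 drops to a single bond. The changed group is attached directly to C5, one end of the new bond C5-C3. In the 4-nitrophenyl member, the nitro group stands on the benzene ring opposite the ring carbon attached to C5.

Each product is bicyclic: a five-membered ring of O8, N4, C5, C3 and C9, fused to the three-membered ring along C3-C9. C5 is double-bonded to N4 there and still carries its group, and C3 still carries the methyl group. The formal charges on N4 and O8 are gone.

For either member a barrier is the height above the separated molecules; each structure is the one optimised at B3LYP-D3(BJ)/def2-SVP, whatever the level of its energy; a gap is called only where it is larger than 1.0 kcal/mol; all barriers here are electronic energies in the gas phase.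

At B3LYP/def2-SVP the calculation gives 16.4 kcal/mol for the 4-nitrophenyl member and 14.4 kcal/mol for the hydrogen member: the hydrogen member has the lower barrier, by 2.0 kcal/mol.

The barriers at B3LYP-D3(BJ)/def2-SVP are 8.7 kcal/mol for the 4-nitrophenyl member and 9.4 kcal/mol for the hydrogen member: the two lie 0.7 kcal/mol apart, too close to call.

Between B3LYP/def2-SVP and B3LYP-D3(BJ)/def2-SVP the two barriers move by -7.7 kcal/mol (the 4-nitrophenyl member) and -5.0 kcal/mol (the hydrogen member); taken as the hydrogen member's barrier less the 4-nitrophenyl member's, the gap is -2.0 kcal/mol at B3LYP/def2-SVP and +0.7 kcal/mol at B3LYP-D3(BJ)/def2-SVP, a move of 2.7 kcal/mol.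

Taking the counted pairs of the class together, 781 pairs of 884 reactions, the sizes of the moves have these medians: 7.6 kcal/mol for a barrier, 0.5 kcal/mol for a gap; for eight of ten gaps the move is 1.2 kcal/mol or less; where the gap is called at B3LYP/def2-SVP, in 420 pairs, the order holds at B3LYP-D3(BJ)/def2-SVP in 353, turns in 8 and is too close to call in 59; this pair is one of those counted.

With a further pair of the class in view, the gap at B3LYP/def2-SVP stands for the gap at B3LYP-D3(BJ)/def2-SVP, give or take 1.2 kcal/mol in eight cases of ten; the barriers themselves move at least twice as far: 7.6 kcal/mol in the median against 0.5 kcal/mol; these numbers are on the change of level alone, not on how true either level is.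

Worked on this pair: a move of 2.7 kcal/mol, beyond the allowance of 1.2 kcal/mol; the pair's order, called at B3LYP/def2-SVP, comes too close to call at B3LYP-D3(BJ)/def2-SVP.

How often such an estimate holds was counted on some computed cases of the class; for further cases it may hold less often.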